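A: Start with the drawing: `C[C:8]1(C)[CH:4]=[C:3](C(=O)C(F)(F)F)[CH:5]=[CH:6][S:9]1>>C[C:8](C)=[CH:4]/[C:3](C(=O)C(F)(F)F)=[CH:5]\[CH:6]=[S:9]`. C8 carries two methyl groups, S9 has its two ring bonds and no substituent, and S9-C8 breaks.

B: What else changes in the drawing?

A: S9-C6 rises to a double bond, C8-C4 rises to a double bond and C3-C5 rises to a double bond. C4-C3 drops to a single bond, and C5-C6 drops to a single bond.

B: And the position that varies?

A: The group on C3. C4 stands between C3 and C8, while C5 and C6 stand between C3 and S9. This member has trifluoroacetyl there. The other member is `C[C:8]1(C)[CH:4]=[C:3](c2cc(F)cc(F)c2)[CH:5]=[CH:6][S:9]1>>C[C:8](C)=[CH:4]/[C:3](c1cc(F)cc(F)c1)=[CH:5]\[CH:6]=[S:9]`, with 3,5-difluorophenyl on C3.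

B: What would one expect from the structures alone?

A: The forecaster reasoned that C3 was too remote for direct contact with S9 or C8. It thought the effect of the group would be electronic. It reasoned, mistakenly, that C3 would sit at a node of the frontier orbital; in a hexatriene-type system both frontier π orbitals have weight on that carbon.

B: What would separate the two groups, then?

A: The forecaster argued that the trifluoroacetyl group would pick up more conjugation along the opening ring. The twistable difluorophenyl ring should pick up less. The forecaster concluded that the trifluoroacetyl member would have the lower barrier, and it guessed a figure for the gap.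

B: On what footing are the energies counted?

A: Unless the sentence names something else, read every energy as electronic energy at ωB97M-V/def2-TZVP on geometries from B3LYP-D3(BJ)/def2-SVP in the gas phase and every barrier as measured from the reactant at its lowest located minimum.

B: Now the order of the two members.

A: The blind forecast that the trifluoroacetyl member would have the lower barrier does not hold: the barrier in electronic energy above the reactant at its lowest located minimum at ωB97M-V/def2-TZVP//B3LYP-D3(BJ)/def2-SVP in the gas phase for the trifluoroacetyl member, 33.4 kcal/mol, is higher than that for the 3,5-difluorophenyl member, 30.2 kcal/mol.

B: And the margin?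

A: The blind forecast of 1.5 kcal/mol for the gap by which the trifluoroacetyl member would lie below the other, both barriers taken in electronic energy above the reactant at its lowest located minimum at ωB97M-V/def2-TZVP//B3LYP-D3(BJ)/def2-SVP in the gas phase, came out 4.7 kcal/mol too large.

B: Put as one difference between the members?

A: The barrier in electronic energy above the reactant at its lowest located minimum at ωB97M-V/def2-TZVP//B3LYP-D3(BJ)/def2-SVP in the gas phase of the trifluoroacetyl member lies 3.2 kcal/mol above that of the 3,5-difluorophenyl member.

B: Then the transition states. How far has the breaking bond come in each?

A: Bond orders are Wiberg bond orders in the IAO basis, at B3LYP-D3(BJ)/def2-SVP. The share of its change in bond order that S9-C8 has made at the transition state of the 3,5-difluorophenyl member, 73%, and that at the transition state of the trifluoroacetyl member, 76%, are about the same.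

B: Where on the path does each one stand?

A: The transition state is late in both members.

B: Where does the step end?

A: The reaction energy in electronic energy between the reactant and the product, each at its lowest located minimum at ωB97M-V/def2-TZVP//B3LYP-D3(BJ)/def2-SVP in the gas phase for the trifluoroacetyl member, 22.5 kcal/mol, is higher than that for the 3,5-difluorophenyl member, 18.0 kcal/mol.

B: And at the level of the geometries?

A: The barrier in electronic energy above the reactant at its lowest located minimum at B3LYP-D3(BJ)/def2-SVP in the gas phase for the 3,5-difluorophenyl member, 21.6 kcal/mol, is lower than that for the trifluoroacetyl member, 24.5 kcal/mol.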